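The question: for the step `Fc1ccccc1[NH2+:3][BH3-:8].C[C:4](CF)=[O:5]>>Fc1ccccc1[NH:3][BH2:8].C[C@H:4](CF)[OH:5]`, how high is the barrier, and where do H8 and H3 stand at the transition state?

On seeing these structures, the forecaster thought that H8 would move as a hydride from B8 to C4 and that H3 would move as a proton from N3 to O5. The step drawn here, read from left to right, is a transfer of two hydrogens from an amine borane to a carbonyl group. Partner A is `[BH3-:8][NH2+:3]c1ccccc1F`, which bears H8, N3, H3 and B8, and partner B is `C[C:4](=[O:5])CF`, which bears C4 and O5.

The drawing settles the connectivity. N3 carries the aryl ring, whose fluorine stands on the ring carbon next to the one bonded to N3, and N3 stays bonded to B8 on both sides. C4 carries a methyl group and a fluoromethyl group and is doubly bonded to O5 on the left. On the right, H3-O5 and H8-C4 are new bonds, H3-N3 and B8-H8 are lost, and C4-O5 drops to a single bond.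

The forecaster reasoned that the fluorinated aryl group would make N3 less donating and the hydrogens on B8 less hydridic, which should raise the cost of the hydride move. It reasoned that the same group would make H3-N3 more acidic, which should ease the proton move. The fluoromethyl group was thought to make C4 more electrophilic and so to favour hydride attack. The forecaster argued that the hydride move should be the more demanding part, so the activated C4 should dominate the barrier.

For the transition state, the forecaster pictured H8 about midway between B8 and C4. It reasoned that H3 would remain largely on N3 and only loosely engaged with O5, because O5 should become basic enough only once hydride delivery had built up negative charge. It expected the acidic H3-N3 to advance H3 somewhat but short of the midpoint. The forecaster guessed from this a stretched H3-N3 and a long H3-O5. Weighing the hydride against the proton, the forecaster judged that the transition state would be central overall.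

The calculation answers in the same order. Here the level is ωB97M-V/def2-TZVP//B3LYP-D3(BJ)/def2-SVP in the gas phase, energies are told in electronic energy and a barrier is measured from the separated molecules, save where something else is named. The step has a 4.6 kcal/mol barrier above the separated molecules, in electronic energy at ωB97M-V/def2-TZVP//B3LYP-D3(BJ)/def2-SVP in the gas phase. The blind forecast of 22.0 kcal/mol for the barrier in electronic energy above the separated molecules at ωB97M-V/def2-TZVP//B3LYP-D3(BJ)/def2-SVP in the gas phase turned out 17.4 kcal/mol too high. Overall the step carries a -26.4 kcal/mol reaction energy between the separate, relaxed molecules of the two sides, in electronic energy at ωB97M-V/def2-TZVP//B3LYP-D3(BJ)/def2-SVP in the gas phase.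

Next comes the geometry around H3. On N3 the optimised structures show H3-N3 measuring 1.03 Å at the reactant end of the path and H3-N3 measuring 1.14 Å at the transition state. The forecast of 1.15 Å for H3-N3 turned out 0.01 Å too long, which counts as a hit. At O5 the calculation sets H3-O5 measuring 0.97 Å at the product end of the path beside H3-O5 measuring 1.37 Å at the transition state. The forecast of 1.45 Å for H3-O5 turned out 0.08 Å too long, which counts as a hit. H8 has its own pair of distances. At B8 the path shows B8-H8 measuring 1.23 Å at the reactant end of the path and B8-H8 measuring 1.35 Å at the transition state. At C4 it shows H8-C4 measuring 1.40 Å and H8-C4 measuring 1.11 Å at the product end of the path.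

By bond order is meant the Wiberg bond order in the IAO basis, by charge the IAO charge, at B3LYP-D3(BJ)/def2-SVP. With that settled, the remaining question is how far the bonds have come. Around H3 the saddle point has a bond order of 0.60 for H3-N3 at the transition state and a bond order of 0.28 for H3-O5. Around H8 it has a bond order of 0.53 for B8-H8 and a bond order of 0.40 for H8-C4. The remaining pair of bonds shows a bond order of 1.35 for C4-O5 and a bond order of 0.87 for B8-N3. On charge, partner A has given up 0.25 e of charge at the transition state, and partner B has taken up 0.25 e of charge at the transition state. As for the frontier orbitals, partner A has the HOMO of partner A at -7.3 eV at B3LYP-D3(BJ)/def2-SVP and the LUMO of partner A at -1.1 eV at B3LYP-D3(BJ)/def2-SVP. Partner B has the HOMO of partner B at -7.1 eV at B3LYP-D3(BJ)/def2-SVP and the LUMO of partner B at -0.8 eV at B3LYP-D3(BJ)/def2-SVP. The gap from the HOMO of partner B to the LUMO of partner A at B3LYP-D3(BJ)/def2-SVP, 6.0 eV, is smaller than the gap from the HOMO of partner A to the LUMO of partner B at B3LYP-D3(BJ)/def2-SVP, 6.4 eV.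

In terms of progress, H3-N3 stands at 27% of its change in bond order at the transition state, and H3-O5 stands at 27% of its change in bond order. Along the path H3-O5 and H3-N3 change together. For H8, B8-H8 stands at 46% of its change in bond order at the transition state, and H8-C4 stands at 43% of its change in bond order. Along the path the bonds change in one stage, and the four forming and breaking bonds have made 36% of their change in bond order on average at the transition state. The blind forecast that the transition state would be central does not hold: this is an early transition state.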